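`CC(C)(C)[C:7]1=[CH:8][C@@H:4]2[O:11][C:9](=O)[C@@:10]1(C(F)(F)F)[CH:6]=[CH:5]2`

C10-C9 and C4-O11: those are the two bonds you have to break in this step, and here it is as drawn: `CC(C)(C)[C:7]1=[CH:8][C@@H:4]2[O:11][C:9](=O)[C@@:10]1(C(F)(F)F)[CH:6]=[CH:5]2>>O=[C:9]=[O:11].CC(C)(C)[c:7]1[c:10](C(F)(F)F)[cH:6][cH:5][cH:4][cH:8]1`. As drawn, from left to right, this step is a retro-Diels-Alder loss of carbon dioxide from the bicyclic adduct of a 2-pyrone and an alkyne. What do you have on the left? One molecule, `CC(C)(C)[C:7]1=[CH:8][C@H:4]2[CH:5]=[CH:6][C@:10]1(C(F)(F)F)[C:9](=O)[O:11]2`, a bicycle built on a six-membered carbon ring with two carbon-carbon double bonds, bridged across by a cyclic ester of two atoms. On the right you have two molecules: carbon dioxide, `O=[C:9]=[O:11]`, and the substituted benzene `CC(C)(C)[c:7]1[cH:8][cH:4][cH:5][cH:6][c:10]1C(F)(F)F`. Where do the two breaking bonds sit? C10-C9 joins the carbonyl carbon of the bridge to the ring, and C4-O11 joins the ester oxygen to the ring at the opposite end. What stands on those ring carbons? C10 carries the trifluoromethyl group and C4 a single hydrogen. The tert-butyl group stands on C7, the ring neighbour of C10. Which bonds are new? You will find no pair of atoms bonded on the right that is unbonded on the left; what you get are changed bond orders. O11-C9 rises to a double bond, giving carbon dioxide its second carbon-oxygen double bond. In the ring, C10-C7, C10-C6, C5-C4 and C4-C8 gain double-bond character, while the drawn double bonds C7-C8 and C6-C5 become bonds of the benzene ring. Geometries, harmonic frequencies and energies are all computed at B3LYP-D3(BJ)/def2-SVP in the gas phase; throughout this class one molecule becomes two; for both reaction energies the reactant side's energy is taken off the product side's: a difference between the separate, relaxed molecules of the two sides. The correction of this step is -1.5 kcal/mol: its reaction energy is -46.2 kcal/mol in electronic energy and -47.7 kcal/mol with zero-point energy. Zero-point energy is what vibrations hold even at absolute zero; two molecules made from one have fewer vibrations together than the one had. Leaving the class aside and counting all 8,144 computed steps in which one molecule becomes two, none larger than 24 non-hydrogen atoms, the correction has a median of -3.8 kcal/mol, and four in five lie between -5.0 kcal/mol and -2.4 kcal/mol; a step of an unknown class can go by this: take 3.8 kcal/mol off its electronic reaction energy, give or take 1.4 kcal/mol. In this class by itself 367 steps are counted: a median correction of -2.1 kcal/mol, with four in five from -2.4 kcal/mol to -1.6 kcal/mol; this step's own correction lies over that range. The finer rule puts the reaction energy with zero-point energy of a further step of the class at its electronic reaction energy less 2.1 kcal/mol, margin 0.5 kcal/mol, that range's farthest reach from its median; neither margin says how accurate a reaction energy is at this level: each measures the spread of the correction. For this step the coarser estimate is -50.0 kcal/mol, the computed value -47.7 kcal/mol: 2.3 kcal/mol away, outside the coarser rule's margin of 1.4 kcal/mol. By the class's rule the estimate is -46.2 kcal/mol less 2.1 kcal/mol, or -48.3 kcal/mol: a gap of 0.6 kcal/mol to the computed -47.7 kcal/mol, outside that rule's margin of 0.5 kcal/mol; of the two the class's rule lands nearer.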